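`c1cncc([C:8]2(c3cccnc3)[N:3]=[N:2][CH2:4][S:7]2)c1`

The question is what each molecule of the step drawn here is, and which bonds between which atoms are gone or new on the product side.

Two pyridine rings sit on C8, each attached at the position meta to its ring nitrogen; C8 also carries N3 and S7, and C4, next to N2, bears two hydrogens: `c1cncc([C:8]2(c3cccnc3)[N:3]=[N:2][CH2:4][S:7]2)c1>>c1cncc([C-:8](c2cccnc2)[S+:7]=[CH2:4])c1.[N:3]#[N:2]`.

As drawn, from left to right, this step is a loss of dinitrogen from a 2,5-dihydro-1,3,4-thiadiazole to a reactive thiocarbonyl ylide, which goes on to a thiirane in the Barton-Kellogg olefination.

The left side is one neutral molecule. Its five-membered ring runs from C8 through N3, N2, C4 and S7 back to C8, with a double bond between N3 and N2 and single bonds elsewhere in the ring. S7 links the two carbons C4 and C8 on one arc of the ring, and the nitrogen pair links them on the other.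

The right side holds two molecules. One is dinitrogen, made of N2 and N3 alone and drawn with a triple bond between them. The other is the open-chain thiocarbonyl ylide, with S7 between C4 and C8.

Two bonds break, C4-N2 and N3-C8, and these are the two links that tie the nitrogen pair to the carbons. No pair of atoms is bonded on the right that was unbonded on the left. C4-S7 rises to a double bond, and C4 keeps its two hydrogens as a methylene end. S7 bears a formal positive charge. C8 bears a formal negative charge and has three bonds, to S7 and to the two pyridine rings.

The comparison is of electronic energies in the gas phase; reaction energies are differences between the separate, relaxed molecules of the two sides; the geometries come from B3LYP-D3(BJ)/def2-SVP and stay the same at both levels. This step's reaction energy reads -2.9 kcal/mol at B3LYP/def2-SVP and 2.4 kcal/mol at B3LYP-D3(BJ)/def2-SVP; the shift is +5.3 kcal/mol; the two levels give the reaction energy opposite signs. Over 31 counted steps of this class, the same change of level shifts the reaction energy by +5.2 kcal/mol in the median, by +3.3 kcal/mol to +6.1 kcal/mol in eight of ten; this step, one of those counted, lies inside that span. For a further step of this class, the estimate of the reaction energy at B3LYP-D3(BJ)/def2-SVP is the value at B3LYP/def2-SVP plus 5.2 kcal/mol, with a margin of 1.9 kcal/mol, that span's farthest reach from its median; such a margin covers the move from one level to the other and says nothing of the error left at the second. Applied to this step, the rule turns -2.9 kcal/mol into 2.3 kcal/mol (plus 5.2 kcal/mol); the calculation at B3LYP-D3(BJ)/def2-SVP has 2.4 kcal/mol; 0.1 kcal/mol apart, inside the margin. On the same geometries the more reliable ωB97M-V/def2-TZVP gives this step a reaction energy of -0.1 kcal/mol. In electronic energy the step then lies too near zero to be called uphill or downhill.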